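Student: What becomes of the open chain in this step, and which atoms end up joined?

Tutor: Look at the two ends of the reacting chain in `CC(C)[C:4]#[N+:5][CH-:7]/[CH:6]=[N:8]/C>>CC(C)[c:4]1[n:8](C)[cH:6][cH:7][n:5]1`. An isopropyl group sits on C4, and a methyl group sits on N8. As drawn, from left to right, this step is a ring closure of a C-imidoyl nitrile ylide to an imidazole.

On the left stands an open chain with the atoms linked as C4, N5, C7, C6, N8. C4 and N5 share a triple bond, and N5 carries the formal positive charge. C7 carries the formal negative charge and one hydrogen, and C6, with one hydrogen of its own, is doubly bonded to N8. On the right stands a neutral imidazole. Its ring has five atoms, three carbons and two nitrogens. The new bond is C4-N8, which closes the ring, and no bond breaks. C6-N8 drops to a single bond, C7-C6 rises to a double bond, and C4-N5 drops to a double bond. N8 now has three partners: C4, C6 and the methyl carbon. N5 has two, C4 and C7.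

The geometries come from B3LYP-D3(BJ)/def2-SVP and stay the same at both levels; all energies are electronic energies in the gas phase; each reaction energy is taken between the reactant and the product, each at its lowest located minimum. From M06-2X/def2-TZVP to ωB97M-V/def2-TZVP this step's reaction energy goes from -64.3 kcal/mol to -65.8 kcal/mol, a shift of -1.5 kcal/mol. In this class, with 77 steps counted, the shift has a median of -1.7 kcal/mol, eight of ten from -2.6 kcal/mol to -1.3 kcal/mol; this step is among those counted and lies inside that span. As to a further step of the class, its reaction energy at M06-2X/def2-TZVP less 1.7 kcal/mol stands for the one at ωB97M-V/def2-TZVP; 0.9 kcal/mol is the margin (how far that span reaches from its median); such a margin covers the move from one level to the other and says nothing of the error left at the second; in this class the margin exceeds half of the median shift (0.9 kcal/mol against 1.7 kcal/mol): eight of ten counted steps shift the same way, by anything from -2.6 kcal/mol to -1.3 kcal/mol, so the rule gives the direction rather than the size. Applied to this step, the rule turns -64.3 kcal/mol into -66.0 kcal/mol (less 1.7 kcal/mol); at ωB97M-V/def2-TZVP the calculation gives -65.8 kcal/mol, 0.2 kcal/mol away, inside the margin; taken over unchanged, the value at M06-2X/def2-TZVP would lie 1.5 kcal/mol from the one at ωB97M-V/def2-TZVP.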